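The question is which bonds change in the step `C[C:9](=O)[CH:5](N)N[CH:2]=[O:7]>>C[C:9](=O)[O:7][CH:2]1N[CH:5]1N`, and how far and which way its barrier is corrected. As drawn, the reactant is an open chain that holds no ring. C9 is a ketone carbon that carries a methyl group and stands next to C5. C5 carries a hydrogen, an amino group and the nitrogen of a formamide unit. That same nitrogen, with its own hydrogen, links C5 to C2, and C2 is the formyl carbon, with a hydrogen and a double bond to O7. Sorted by what happens to the bonds, this step stands with steps that start from one molecule, from two public data sets, recomputed at one level, in which likewise a carbon-carbon bond forms, a carbon-oxygen bond forms, a carbon-carbon bond breaks and a carbon-oxygen double bond becomes a single bond. For the class it counts which bonds change and which of them share an atom, nothing else in the molecule; no member has more than 10 non-hydrogen atoms. Reactant and product are isomers, and the reacting atoms are C5, C2, O7 and C9. C5-C2 forms, C9-O7 forms, C5-C9 breaks, and C2-O7 drops to a single bond. At the saddle point these reacting atoms make up a ring of four atoms. The product `C[C:9](=O)[O:7][CH:2]1N[CH:5]1N` holds a new three-membered ring of C2, C5 and the nitrogen between them, and a new ester group in which O7 links C9 to C2. C2 now bears a hydrogen and the ester oxygen, C5 bears a hydrogen and the amino group, and C9, with its methyl group and carbonyl oxygen, bears O7 in place of C5. The two barriers told here count from the minimum at the reactant end of the path; in this class one molecule passes through the saddle point; all at B3LYP-D3(BJ)/def2-SVP in the gas phase, the geometries and harmonic frequencies too. At absolute zero the vibrations still hold energy, the zero-point energy; its change up to the saddle point corrects the electronic barrier. A correction of -2.1 kcal/mol leads from this step's barrier of 90.9 kcal/mol in electronic energy to 88.8 kcal/mol with zero-point energy. 118 of this class's steps give a median correction of -2.3 kcal/mol; their middle four fifths span -3.8 kcal/mol to -1.5 kcal/mol; the step told here lies inside that range. With only the electronic barrier of a further step in hand: take off 2.3 kcal/mol, keep 1.5 kcal/mol as margin; at least four of five counted steps lay inside. 90.9 kcal/mol less 2.3 kcal/mol leaves 88.6 kcal/mol; computed: 88.8 kcal/mol; the gap, 0.2 kcal/mol, lies inside the margin.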